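Student: What happens to this molecule when it splits in two, and how high is the barrier of that step?

Tutor: Begin with the groups that sit on the reacting atoms, as the reaction draws them: `[H]/N=C\[N+:7]([C:3](=[CH2:1])[CH2-:8])=[CH2:5]>>[CH2:1]=[C:3]=[CH2:8].[H]/N=C\[N:7]=[CH2:5]`. The class of this step gathers steps that start from one molecule, drawn from a public data set and recomputed at one level, in each of which, as here, a carbon-nitrogen bond breaks and a carbon-carbon single bond becomes a double bond. The class takes in which changing bonds share an atom and leaves out all else in a structure; in size the members go up to 10 non-hydrogen atoms. The starting molecule carries two formal charges that cancel: plus on N7, minus on C8. N7 bears three groups: the methylene end C5, joined by a double bond; the carbon C3; and an imine carbon, itself double-bonded to a nitrogen with one hydrogen. C3 bears two carbon groups beside N7: the methylene end C1, joined by a double bond, and the negatively charged methylene C8, joined by a single bond. C3 has no hydrogen. The one bond that breaks is C3-N7, the link between the two halves of the molecule. C8-C3 rises to a double bond in the same step. One molecule gives two, and neither of them has a formal charge. The three-carbon product is allene, whose central atom C3 now bears two double bonds, to C1 and to C8. The other product is an open chain of two nitrogens and two carbons, in which N7 now bears two neighbours, C5 and the imine carbon. Both barriers count from the minimum at the reactant end of the path, at B3LYP-D3(BJ)/def2-SVP, with geometries and harmonic frequencies of that level, as an ideal gas at 298.15 K and 1 atm; in this class one molecule passes through the saddle point. To reach a free energy of activation the electronic barrier is corrected for zero-point energy, for thermal enthalpy and, through minus the temperature times its change, for entropy. A correction of -1.2 kcal/mol leads from this step's barrier of 12.5 kcal/mol in electronic energy to 11.3 kcal/mol in free energy. Over 74 counted steps of the class: a median correction of -1.0 kcal/mol, -1.6 kcal/mol to -0.5 kcal/mol for four in five; this step's correction lies inside that range. An estimate for a further step of the class: its electronic barrier with 1.0 kcal/mol taken off, give or take 0.6 kcal/mol; at least four counted steps in five bear that out. On this step the rule predicts 11.5 kcal/mol, the calculation finds 11.3 kcal/mol, 0.2 kcal/mol away, inside the margin.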